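`c1cc(/[CH:3]=[CH:5]\[CH2:7][SiH3:2])co1`

Si2-C3 has to be made and Si2-C7 has to be broken, and you read both off the reaction as drawn: `c1cc(/[CH:3]=[CH:5]\[CH2:7][SiH3:2])co1>>c1cc([C@@H:3]([SiH3:2])[CH:5]=[CH2:7])co1`. The step drawn here, read from left to right, is a 1,3-silyl shift of an allylsilane. What do you have on the left? It is `[SiH3:2][CH2:7]/[CH:5]=[CH:3]\c1ccoc1`: a furan ring, five atoms with one oxygen among them, carries a three-carbon chain on a ring carbon that has no bond to the oxygen. Start with C3, the chain atom joined to the ring. C3 bears the ring, one hydrogen and a double bond to C5. C5 bears one hydrogen and a single bond to C7. Across that double bond, the ring and C7 are drawn cis. C7 is a methylene carbon with two hydrogens, and its fourth bond goes to Si2. And Si2? It is the silicon of a silyl group, with three hydrogens of its own. What has to change among these atoms? Si2-C7 breaks and Si2-C3 forms. C5-C3 drops to a single bond, and C7-C5 rises to a double bond. Which atoms keep what they have? Every hydrogen stays on the atom that bears it, and no bond of the furan ring changes. On the right stands `[CH2:7]=[CH:5][C@H:3]([SiH3:2])c1ccoc1`. C3 now bears Si2 as well as the ring, its hydrogen and C5: four different neighbours, drawn with one defined configuration. C7 is now the methylene end of a terminal double bond. In this class one molecule passes through the saddle point; level, geometries and harmonic frequencies: B3LYP-D3(BJ)/def2-SVP, gas phase; both barriers count from the reactant at its lowest located minimum. Zero-point energy is what a molecule's vibrations keep at absolute zero; a barrier takes in its change from starting point to saddle point. In electronic energy 49.2 kcal/mol, with zero-point energy 47.8 kcal/mol: this reaction's correction comes to -1.4 kcal/mol. In the 145 reactions counted for this class the median correction is -1.1 kcal/mol, four in five from -1.3 kcal/mol to -0.9 kcal/mol. For a further reaction of the class: its electronic barrier less 1.1 kcal/mol, margin 0.2 kcal/mol: enough in at least four of five counted reactions. For this reaction the median correction gives 48.1 kcal/mol, the computed barrier 47.8 kcal/mol: a gap of 0.3 kcal/mol, outside the margin.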